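`Clc1ccc([N:3]=[C:4]=[N:10]c2ccc(Cl)cc2)cc1.[O:5]=[CH:1][OH:9]`

The bonds to be made and broken are N3-H9, C4-O5 and O9-H9, and their heavy atoms carry these labels in the reaction as drawn: `Clc1ccc([N:3]=[C:4]=[N:10]c2ccc(Cl)cc2)cc1.[O:5]=[CH:1][OH:9]>>Clc1ccc([NH:3]/[C:4](=[N:10]/c2ccc(Cl)cc2)[O:5][CH:1]=[O:9])cc1`. The step drawn here, read from left to right, is an addition of a carboxylic acid to a carbodiimide over a ring of six, giving the O-acylisourea.

The carbodiimide is a chain of three atoms, N3, C4 and N10, with C4 in the middle, doubly bonded to each nitrogen. N3 and N10 each bear a phenyl ring, and each of these phenyl rings has a chlorine para to its nitrogen, which makes the two ends alike as drawn. The acid is formic acid: C1 carries a hydrogen of its own, a double bond to O5 and a single bond to O9, and O9 carries H9.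

C4-O5 forms between the carbonyl oxygen of the acid and the central carbon of the carbodiimide. O9-H9 breaks and N3-H9 forms, as H9 passes from O9 to N3. O5-C1 drops to a single bond, and C1-O9 rises to a double bond. N3-C4 drops to a single bond. In the product, O5 bridges C4 and C1, and C1 is a formyl carbon, with its own hydrogen and with O9 as its carbonyl oxygen. C4 has three neighbours, N3, O5 and N10, and N10 is the doubly bonded one. N3 also has three neighbours: C4, the former H9 and its chlorophenyl ring.

As its zero a barrier has the separated molecules; the barriers told here are electronic energies, all at B3LYP-D3(BJ)/def2-SVP; every structure stays as optimised in the gas phase; a solvent model changes the energy alone. This step has a barrier of 6.2 kcal/mol in a conductor-like polarizable continuum model of acetonitrile and one of 6.7 kcal/mol in the SMD (solvation model based on density) continuum model of acetonitrile, a shift of +0.5 kcal/mol with the change of model. Among the steps counted for the class, 69 in all, the shift of the barrier has +0.8 kcal/mol as its median and +0.5 kcal/mol to +1.2 kcal/mol as the span of eight in ten; this step belongs to those counted and lies at the lower edge of that span. Turning to a further step of this class, the barrier in the SMD model of acetonitrile is estimated as the one in the conductor-like model of acetonitrile plus 0.8 kcal/mol; that estimate has a margin of 0.4 kcal/mol, the span's greatest distance from the median; what the margin covers is the shift's spread among the counted steps, not a model's error. With this step's own numbers the rule reads 6.2 kcal/mol plus 0.8 kcal/mol, or 7.0 kcal/mol; in the SMD model of acetonitrile the calculation finds 6.7 kcal/mol; the gap, 0.3 kcal/mol, lies inside the margin; had nothing been added, 0.5 kcal/mol would lie between the two. On the same geometries the more reliable ωB97M-V/def2-TZVP puts this step's gas-phase barrier 7.2 kcal/mol higher than B3LYP-D3(BJ)/def2-SVP does.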